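We have the same two molecules on the board, `N#CC[C:4]#[N+:8][S-:5]` and `C/[CH:2]=[N:1]/c1ccc(Cl)cc1`, and two ways of joining them. Let us read the dipole along its chain: C4 bears the cyanomethyl group, N8 stands between C4 and S5 with the formal positive charge, and S5 holds the formal negative charge. In the imine, C2 bears the methyl group and N1 bears the chlorophenyl ring. Both ways use C4 and S5 of the dipole and C2 and N1 of the imine, and only the pairing of these four atoms differs.

Let us take the pairing that brings S5 to C2 and write it out: `N#CC[C:4]#[N+:8][S-:5].C/[CH:2]=[N:1]/c1ccc(Cl)cc1>>C[C@@H:2]1[S:5][N:8]=[C:4](CC#N)[N:1]1c1ccc(Cl)cc1`. On this carbon to dipole sulfur path, C4-N1 forms and S5-C2 forms, and the product is `C[C@@H:2]1[S:5][N:8]=[C:4](CC#N)[N:1]1c1ccc(Cl)cc1`. In the drawing, C4-N8 drops to a double bond and N1-C2 drops to a single bond.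

The carbon to dipole carbon path: this way round is one of two ways in which these two partners could add; calculation alone does not settle which way such partners take in an experiment.

We write this one out as well: `N#CC[C:4]#[N+:8][S-:5].C/[CH:2]=[N:1]/c1ccc(Cl)cc1>>C[C@@H:2]1[C:4](CC#N)=[N:8][S:5][N:1]1c1ccc(Cl)cc1`. Here C4-C2 forms and S5-N1 forms, and the product is `C[C@@H:2]1[C:4](CC#N)=[N:8][S:5][N:1]1c1ccc(Cl)cc1`. Again C4-N8 drops to a double bond, and C2-N1 drops to a single bond. Each product is drawn with a five-membered ring. The cyano group at the end of the chain takes no part in either drawn change.

That leaves three open questions. How far has each pair of new bonds come at its transition state? How high is each barrier? And what sets the two transition states apart?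

We begin with the new bonds of the carbon to dipole sulfur path. Bond orders are Wiberg bond orders in the IAO basis, at B3LYP-D3(BJ)/def2-SVP. Looking at this pair, C4-N1 has made 28% of its change in bond order at the transition state of the carbon to dipole sulfur path, and S5-C2 has made 21% of its change in bond order.

Now we give the rival pair the same look: C4-C2 has made 38% of its change in bond order at the transition state of the carbon to dipole carbon path, and S5-N1 has made 23% of its change in bond order. How do these two bonds stand against each other? At the transition state of the carbon to dipole carbon path, S5-N1 is less advanced than C4-C2.

Next come the heights of the two transition states. Energies are given in electronic energy at ωB97M-V/def2-TZVP//B3LYP-D3(BJ)/def2-SVP in the gas phase, unless something else is named, and a barrier is counted from the separated molecules. In the calculation, from the carbon to dipole sulfur path to the carbon to dipole carbon path the barrier in electronic energy above the separated molecules at ωB97M-V/def2-TZVP//B3LYP-D3(BJ)/def2-SVP in the gas phase goes up by 13.9 kcal/mol, from -0.7 kcal/mol to 13.2 kcal/mol. With both barriers on the board, the carbon to dipole sulfur path is favoured over the carbon to dipole carbon path, of the paths computed.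

Now we set the two transition states side by side, one question at a time. Where do they stand along their paths? The transition state is early in both paths. How much bond change has each made on average? The mean share of their change in bond order that the two forming bonds have made at the transition state of the carbon to dipole carbon path, 31%, is larger than that at the transition state of the carbon to dipole sulfur path, 25%. And how evenly do the two new bonds move in each? The synchronicity at the transition state of the carbon to dipole sulfur path, 0.86, is larger than that at the transition state of the carbon to dipole carbon path, 0.75.

What about the ends of the two paths, the two ring products? In the calculation, the reaction energy in electronic energy between the separate, relaxed molecules of the two sides at ωB97M-V/def2-TZVP//B3LYP-D3(BJ)/def2-SVP in the gas phase on the carbon to dipole sulfur path, -52.8 kcal/mol, is lower than that on the carbon to dipole carbon path, -41.5 kcal/mol.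

A final pair of barriers goes on the board: the barrier in electronic energy above the separated molecules at B3LYP-D3(BJ)/def2-SVP in the gas phase on the carbon to dipole sulfur path, -5.1 kcal/mol, is lower than that on the carbon to dipole carbon path, 5.9 kcal/mol.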